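What sits on the reacting atoms can be read straight off the drawing: `CC(C)Oc1ccc(/[C:8](=[N:1]\C)[N:5]=[N+:4]=[N-:9])cc1>>CC(C)Oc1ccc(-[c:8]2[n:1](C)[n:9][n:4][n:5]2)cc1`. As drawn, from left to right, this step is an azide-tetrazole ring closure.

Which groups does C8 carry on the left? It has three neighbours. N1 is joined to it by a double bond, N5 by a single bond, and the third neighbour is a carbon of a benzene ring. That ring holds one further substituent, an isopropoxy group, bound through its oxygen at the position para to C8. This ether oxygen is remote from the reacting atoms, and the same group stands on the same ring on the right.

And what sits on N1? It bears a methyl group, joined by a single bond, and C8 is its other neighbour. It has no formal charge as drawn. The methyl group and the benzene ring are thus the two carbon groups at the reacting atoms: one on N1, the other on C8.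

What makes up the rest of the reacting chain? The azide group hangs from C8 through N5. N5 is double-bonded to N4, and N4 is double-bonded to N9. N4 carries a formal positive charge and N9 a formal negative one. N9 is the end of the chain and bears no substituent.

Which bond is new on the right? N1 and N9 are apart on the left and joined on the right, and N1-N9 is the one bond that forms. It closes a ring of five atoms: C8, N1, N9, N4 and N5. One carbon and four nitrogens make up that ring. No bond breaks, and every atom keeps the neighbours it had.

What becomes of the bonds around the new one? With the ring written in alternating bonds, N1-C8 and N4-N5 drop to single bonds and C8-N5 rises to a double bond. N4-N9 lies in the ring as well. The formal charges are gone from the right-hand structure. N1 now has three ring-bound or carbon neighbours: the methyl group, C8 and N9. The methyl group and the benzene ring stand on adjacent ring atoms.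

How far along its path, then, does the saddle point of this closure lie?

A bond's progress is the share made of its change in Wiberg bond order from end to end of the path; the energies, electronic, in the gas phase, at B3LYP-D3(BJ)/def2-SVP, count from the minimum at the reactant end of the path. The step has a barrier of 12.8 kcal/mol and a reaction energy of -18.3 kcal/mol. The saddle point has N1-N9 at 2.20 Å (bond order 0.31).

At the saddle point the forming bond has come 23% of its way; its class, 382 steps computed alike, has a median of 36%, with eight of ten from 23% to 39%: this step lies at the lower edge of that span, within a point of its end. Cut in two at their median reaction energy, +0.9 kcal/mol, these steps part so: the half with the lower reaction energies has its saddle points at a median of 25%, the other half at 38%: in this class the bonds have come less far at the saddle points of the steps with the lower reaction energies; this step is of the half with the lower reaction energies. Its class beside two others computed alike, in the order of their median reaction energies; each gives that median and the median of how far the bonds have come at the saddle points: an epoxidation of an alkene by a peracid (the Prilezhaev reaction), 120 steps: -52.6 kcal/mol, 28%; a four-electron ring opening of a 2H-oxete, 209 steps: -27.6 kcal/mol, 48%; this step's class, 382 steps: +0.9 kcal/mol, 36%. On a next step of this step's class allow for 13 points to either side of the class's median: eight of ten or more of its steps lie within that; less far the lower that next step's reaction energy. At the more reliable ωB97M-V/def2-TZVP the median reaction energy for this step's class would be about -5 kcal/mol in place of +0.9 kcal/mol, so over half of the steps counted for it are downhill, not uphill.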